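`O=[C:3]1[CH:9]=[C:4](Cl)[C@@H:7]1Cl`

Notes to self: chlorinated cyclobutenone, ring opening. Start with what sits where. C3 is the carbonyl carbon, joined to the oxygen, to C9 and to C7. C7 is the saturated ring carbon next to it, and it bears one chlorine and one hydrogen and is the stereocentre. C4, on the far side of C7, bears the second chlorine and is tied to C9 by the ring double bond. C9 sits between C4 and the carbonyl carbon and carries a hydrogen.

The step as drawn: `O=[C:3]1[CH:9]=[C:4](Cl)[C@@H:7]1Cl>>O=[C:3]=[CH:9]/[C:4](Cl)=[CH:7]\Cl`.

On the left is a four-membered ring, on the right an open chain with the same atoms. Reading across, the ring bond between the carbonyl carbon and the saturated carbon is gone: C3-C7 breaks. No new bond forms between atoms that were apart. Follow C3: in the ring it has three neighbours, the oxygen, C9 and C7, and in the chain it has two. C3-C9 rises to a double bond, so C3 ends with two double bonds, one to oxygen and one to C9, which makes the chain end a ketene. Follow C7: C4-C7 rises to a double bond, and C9-C4 drops to a single bond. The ring double bond has in effect shifted one position along the chain. C9 keeps its hydrogen and its two carbon neighbours. Both chlorines stay on their carbons, and no carbon-chlorine bond changes. The stereocentre at C7 is gone. In its place the drawn product has a defined double bond, with the chlorine on C7 on the same side as C9. Count the double bonds: two on the left, three on the right. The extra one comes from the electron pair of the broken ring bond.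

How high is the barrier for this opening?

Energies are electronic, at B3LYP-D3(BJ)/def2-SVP; the barrier is counted from the minimum at the reactant end of the path; each number in a solvent rests on single points at the gas-phase geometries and is set against the gas phase; 0.5 kcal/mol or less counts as about the same. For this ring opening the calculation finds a barrier of 29.1 kcal/mol in the gas phase. In acetonitrile the conductor-like model raises the barrier by 1.9 kcal/mol and SMD raises it by 2.4 kcal/mol. In toluene the conductor-like model raises the barrier by 1.1 kcal/mol and SMD raises it by 1.6 kcal/mol. Of the two solvents in the conductor-like model, acetonitrile gives the higher barrier, by 0.8 kcal/mol. By charge is meant the IAO charge. The labelled atoms are the ring carbons as drawn, C3, C9, C4 and C7: at them C3-C7 breaks, C3-C9 and C4-C7 rise to double bonds, and C9-C4 drops to a single bond. Signs aside, the labelled atoms bear 0.25 e more charge at the transition state than at the reactant end of the path. Of every 100 steps computed alike whose labelled atoms bear over 0.10 e more charge, signs aside, at the transition state, acetonitrile in the conductor-like model lowers the barrier in 64, leaves it about the same in 20 and raises it in 16: this step is one of the 16 with the higher barrier; in SMD acetonitrile raises this step's barrier.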